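The step under discussion is `CCO[C:9](/[CH:3]=[N:4]/C)=[C:5](\C)[CH3:1]>>CCO/[C:9](=[CH:3]/[NH:4]C)[C:5](C)=[CH2:1]`. In the reactant `CCOC(/C=N/C)=C(C)C`, C9 carries an ethoxy group and is double-bonded to C5, which bears two methyl groups, one of them C1 with H1 on it. C9 is also joined to C3, and C3 is double-bonded to N4, which carries a methyl group. In the product `[CH2:1]=[C:5](C)/[C:9](=[CH:3]\[NH:4]C)OCC`, the former H1 stands on N4 and the ethoxy group stays on C9. Reading from left to right, H1-N4 forms and H1-C1 breaks. C1-C5 rises to a double bond, and so does C9-C3. C5-C9 drops to a single bond, and so does C3-N4.

The step drawn here, read from left to right, is a [1,5] sigmatropic shift of hydrogen from a methyl group, cis to the imine carbon and facing the lone pair of nitrogen, to the nitrogen of a 1-azadiene, giving a dienamine.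

The saddle point and the minima on both sides were optimised at B3LYP-D3(BJ)/def2-SVP in the gas phase, and each further level named below is a single point on those structures. How high is the barrier for carrying H1 from C1 to N4 at the level of the geometry? What number do the other levels assign to this same saddle point, and what separates reactant and product at each of them?

For the energies that follow, unless something else is named, barriers are counted from the reactant at its lowest located minimum and given in electronic energy, in the gas phase, at B3LYP-D3(BJ)/def2-SVP. On that basis the calculation finds a barrier of 28.0 kcal/mol in electronic energy above the reactant at its lowest located minimum at B3LYP-D3(BJ)/def2-SVP in the gas phase. A single point on the same structures yields a barrier of 32.5 kcal/mol in electronic energy above the reactant at its lowest located minimum at B3LYP/6-31G(d)//B3LYP-D3(BJ)/def2-SVP in the gas phase. The second single point brings a barrier of 30.0 kcal/mol in electronic energy above the reactant at its lowest located minimum at B3LYP-D3(BJ)/def2-TZVP//B3LYP-D3(BJ)/def2-SVP in the gas phase. The third gives this saddle point a barrier of 32.0 kcal/mol in electronic energy above the reactant at its lowest located minimum at ωB97M-V/def2-TZVP//B3LYP-D3(BJ)/def2-SVP in the gas phase.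

Now the two minima on either side of the saddle point. At the level of the geometry they are separated by a reaction energy that comes to 6.0 kcal/mol in electronic energy between the reactant and the product, each at its lowest located minimum at B3LYP-D3(BJ)/def2-SVP in the gas phase. The first single point assigns them a reaction energy that comes to 10.2 kcal/mol in electronic energy between the reactant and the product, each at its lowest located minimum at B3LYP/6-31G(d)//B3LYP-D3(BJ)/def2-SVP in the gas phase. The second has a reaction energy that comes to 6.5 kcal/mol in electronic energy between the reactant and the product, each at its lowest located minimum at B3LYP-D3(BJ)/def2-TZVP//B3LYP-D3(BJ)/def2-SVP in the gas phase. The third has a reaction energy that comes to 6.1 kcal/mol in electronic energy between the reactant and the product, each at its lowest located minimum at ωB97M-V/def2-TZVP//B3LYP-D3(BJ)/def2-SVP in the gas phase.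

What remains is the difference that each single point makes for the barrier, taken in the same sequence. Going from B3LYP-D3(BJ)/def2-SVP to B3LYP/6-31G(d)//B3LYP-D3(BJ)/def2-SVP, in electronic energy in the gas phase, raises the barrier, counted from the reactant at its lowest located minimum, by 4.5 kcal/mol. Next, going from B3LYP-D3(BJ)/def2-SVP to B3LYP-D3(BJ)/def2-TZVP//B3LYP-D3(BJ)/def2-SVP, in electronic energy in the gas phase, raises the barrier, counted from the reactant at its lowest located minimum, by 2.0 kcal/mol. Lastly, going from B3LYP-D3(BJ)/def2-SVP to ωB97M-V/def2-TZVP//B3LYP-D3(BJ)/def2-SVP, in electronic energy in the gas phase, raises the barrier, counted from the reactant at its lowest located minimum, by 4.0 kcal/mol.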